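Here is the step on the board today: `[CH:3]#[N+:2][CH2-:4].FC(F)(F)[C:1]1=[CH:5]CCCC1>>FC(F)(F)[C@@:1]12CCCC[C@@H:5]1[CH:3]=[N:2][CH2:4]2`. What strikes you first? The forecaster thought the trifluoromethyl group would make the alkene electron-poor. It reasoned that the other molecule would be electron-rich and nucleophilic. Before you follow that thought any further, get the structures straight.

The step drawn here, read from left to right, is a 1,3-dipolar cycloaddition of a nitrile ylide to an alkene. To name the players, partner A is `[CH:3]#[N+:2][CH2-:4]`, which bears N2, C3 and C4, and partner B is `FC(F)(F)[C:1]1=[CH:5]CCCC1`, which bears C1 and C5. What can you read off the drawing? N2 sits between C3 and C4, with C3 a methine end and C4 a methylene end. Partner B carries a six-membered ring. C1 bears the trifluoromethyl group and C5 bears one hydrogen. Two bonds must form, C3-C5 and C4-C1, while C5-C1 drops to a single bond and N2-C3 drops from a triple to a double bond. The product has the six-membered ring fused to a new five-membered ring.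

Now back to the forecast. The forecaster expected a filled orbital of partner A to feed an empty orbital of partner B. It reasoned that this electronic match should lower the barrier. The forecaster expected a cost at C1 as well. It reasoned that C1 would become quaternary and that C4 would approach it with difficulty. It thought C3 should reach C5 with ease. The forecaster therefore expected C3-C5 to be the shorter distance at the transition state and C4-C1 the longer one.

And the position of the transition state? The forecaster reasoned that a strongly exergonic step should have an early transition state with both forming bonds still long. What about the height of the barrier? The forecaster judged it from the electronic match and the cost at C1 together.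

Keep all of that in mind and open the calculation. It locates a saddle point with a single imaginary frequency of 411i cm-1, and along the path the bonds change in one stage. Take C3-C5: the optimised structure has a C3-C5 distance of 2.33 Å at the transition state and a C3-C5 distance of 1.52 Å at the product end of the path. The blind forecast of 2.25 Å for C3-C5 at the transition state turned out 0.08 Å too short, which counts as a hit. Now look at the other new bond, where you find a C4-C1 distance of 2.50 Å and a C4-C1 distance of 1.56 Å at the product end of the path. The blind forecast of 2.60 Å for C4-C1 at the transition state turned out 0.10 Å too long, which counts as a hit.

Lengths are one measure, and bond orders are another. For these, by bond order is meant the Wiberg bond order in the IAO basis, by charge the IAO charge, at B3LYP-D3(BJ)/def2-SVP. What do you see at the saddle point? There are a bond order of 0.28 for C3-C5 at the transition state and a bond order of 0.22 for C4-C1. The double bond of partner B and the bond from N2 to C4 appear there too, with a bond order of 1.58 for C5-C1 and a bond order of 1.46 for N2-C4. How far have the new bonds come? The two forming bonds have made 26% of their change in bond order on average. On the question of where the saddle point lies along the path, the blind forecast that the transition state would be early holds: this is an early transition state.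

Energies come next, and you need one convention for them: unless the sentence names something else, read every energy as free energy (harmonic, 1 atm) at ωB97M-V/def2-TZVP on geometries from B3LYP-D3(BJ)/def2-SVP in the gas phase and every barrier as measured from the complex of the two partners. Where does the whole step end up? The two ends of the path are separated by a reaction energy that comes to -58.6 kcal/mol between the minima at the two ends of the path, in free energy (harmonic, 1 atm) at ωB97M-V/def2-TZVP//B3LYP-D3(BJ)/def2-SVP in the gas phase. What does it cost to bend the partners into shape? The electronic distortion energy of partner B at B3LYP-D3(BJ)/def2-SVP in the gas phase, 8.3 kcal/mol, is smaller than that of partner A, 11.8 kcal/mol. And once the two interact? The 11.8 kcal/mol of electronic energy to distort partner A, the 8.3 kcal/mol of electronic energy to distort partner B and the electronic interaction energy of -14.6 kcal/mol between them add up to the barrier of 5.5 kcal/mol in electronic energy above the separated molecules at B3LYP-D3(BJ)/def2-SVP in the gas phase.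

How high, then, is the climb from the complex? The step has a barrier that comes to 17.0 kcal/mol above the complex of the two partners, in free energy (harmonic, 1 atm) at ωB97M-V/def2-TZVP//B3LYP-D3(BJ)/def2-SVP in the gas phase. The blind forecast of 17.0 kcal/mol for the barrier in free energy (harmonic, 1 atm) above the complex of the two partners at ωB97M-V/def2-TZVP//B3LYP-D3(BJ)/def2-SVP in the gas phase turned out exactly right, which counts as a hit.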